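A: How far along its path does the saddle point of this step lie, and does the step go with its class?

B: Let us begin with the groups around the reacting atoms, reading the drawing as it stands: `CCOC(=O)[C@@H]1[C@@H](C)[C@@H:7]2[CH:6]=[CH:8][C@H:1]1[C:3](=O)[O:2]2>>O=[C:3]=[O:2].CCOC(=O)[C@@H]1[C@@H](C)[CH:7]=[CH:6][CH:8]=[CH:1]1`. The step drawn here, read from left to right, is a retro-Diels-Alder loss of carbon dioxide from the bicyclic adduct of a 2-pyrone and an alkene. Take the atoms one at a time. C1 carries one hydrogen and has three carbon neighbours: C3, the carbonyl carbon of the lactone; C8, an alkene carbon; and a ring carbon that bears the ethyl ester group. The ester group therefore sits next to C1, on the neighbouring ring carbon, and on no reacting atom itself. C7 also carries one hydrogen. Its neighbours are O2, the ring oxygen of the lactone; C6, the other alkene carbon; and a ring carbon that bears the methyl group. The methyl group stands next to C7 in the same way that the ester group stands next to C1, and the two substituted ring carbons are bonded to each other. C6 and C8 each carry one hydrogen and no other group. C3 carries the carbonyl oxygen and is bonded to O2.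

C1 and C7 are the two bridgeheads of the bicyclic frame. Three links run between them: C8 and C6; C3 and O2; and the pair of substituted carbons. Any two of these links close a six-membered ring.

Now read across the arrow. Two bonds break in this step: C1-C3 breaks, and C7-O2 breaks. No bond forms between atoms that were unbonded in the adduct. C3, O2 and the carbonyl oxygen leave as carbon dioxide, `O=[C:3]=[O:2]`, and O2-C3 rises to a double bond. The other product is `CCOC(=O)[C@H]1[CH:1]=[CH:8][CH:6]=[CH:7][C@@H]1C`, a cyclohexadiene. In it, C1-C8 rises to a double bond, C6-C7 rises to a double bond, and C8-C6 drops to a single bond. The diene runs from C7 through C6 and C8 to C1. C1 and C7 are stereocentres in the adduct and alkene carbons in the product. The ester group and the methyl group keep their places on the two ring carbons, which remain bonded to each other.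

At B3LYP-D3(BJ)/def2-SVP in the gas phase: electronic energies, counted from the minimum at the reactant end of the path; a bond's progress is the share made of its change in Wiberg bond order between the path's two ends. The step has a barrier of 31.3 kcal/mol and a reaction energy of -6.1 kcal/mol. The saddle point has C1-C3 at 1.78 Å (bond order 0.59) and C7-O2 at 2.23 Å (bond order 0.25). 55%: so far, on the mean, the two breaking bonds have come at the saddle point; over 246 steps of the class, computed alike, the median is 54%, and the middle eight tenths run from 53% to 55%: this step lies at the upper edge of that span, within a point of its end. Halved at the median of their reaction energies, -9.5 kcal/mol, these steps show a median of 54% at the saddle points of the more downhill half and of 54% in the other half: within a point of each other: in this class the two halves do not part; this step is of the less downhill half. Three classes, computed alike and ordered by their median reaction energies, each with that median and, behind it, the median of how far the bonds have come at its saddle points: 179 steps of the kind an epoxidation of an alkene by a peracid (the Prilezhaev reaction): -53.6 kcal/mol, 27%; this step's own class, 246 steps: -9.5 kcal/mol, 54%; 35 steps of the kind a 1,5-shift of an acyl group from oxygen to nitrogen: -6.4 kcal/mol, 37%. In 0 of every 100 steps of this step's class the bond that stands in C1-C3's place is further along at the saddle point than the one in C7-O2's, in 100 the other way round; in 0 the two are level or no call can be made; in this step C7-O2 is the further along. Eight of ten or more of the steps of this step's class keep within one point of its median; allow for as much on a next step of the class. This step's barrier is better taken from ωB97M-V/def2-TZVP, which on the same geometries gives 38.5 kcal/mol.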